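`C[C:8](=[CH:7]/N)/[C:5](N)=[C:1](\C)N`

Four atoms, C1, C5, C8 and C7, make up the ring in which the bonds change at the saddle point of the reaction `C[C:8](=[CH:7]/N)/[C:5](N)=[C:1](\C)N>>C[C:8]1=[C:5](N)[C:1](C)(N)[CH:7]1N`. The open chain carries two double bonds, C5-C1 and C8-C7, joined through the single bond C5-C8. C7 bears an amino group and a hydrogen, C1 an amino group and a methyl group, C5 an amino group and C8 a methyl group. C1 and C7 are the two ends of this unit, and the drawn product links them, so a four-membered ring closes. C1-C7 is the new bond. C5-C1 drops to a single bond, C8-C7 drops to a single bond, and C5-C8 rises to a double bond. The saddle point and the minima on both sides were optimised at B3LYP-D3(BJ)/def2-SVP in gas phase, and each other level is a single point on those geometries. How high is the barrier to this closure, and what reaction energy belongs to the step? What does each further level give for this one saddle point, and how far does its barrier stand from that of the geometry's own level? Barriers are counted from the minimum at the reactant end of the path; unless something else is named they are given in electronic energy, in the gas phase, at B3LYP-D3(BJ)/def2-SVP. For the closure of the ring, the calculation finds a barrier in electronic energy above the minimum at the reactant end of the path at B3LYP-D3(BJ)/def2-SVP in the gas phase that comes to 39.9 kcal/mol. The step carries an 8.6 kcal/mol reaction energy in electronic energy between the minima at the two ends of the path at B3LYP-D3(BJ)/def2-SVP in the gas phase. The next single point keeps the basis set, leaves out the dispersion term and returns a barrier in electronic energy above the minimum at the reactant end of the path at B3LYP/def2-SVP//B3LYP-D3(BJ)/def2-SVP in the gas phase that comes to 40.2 kcal/mol. For the step as a whole, this single point returns an 8.1 kcal/mol reaction energy in electronic energy between the minima at the two ends of the path at B3LYP/def2-SVP//B3LYP-D3(BJ)/def2-SVP in the gas phase. What part does the dispersion term play in the barrier? At B3LYP-D3(BJ)/def2-SVP, in electronic energy, the D3(BJ) dispersion term moves the barrier, counted from the minimum at the reactant end of the path, by 0.3 kcal/mol, which counts as about the same. The remaining level differs in name and in basis set from the geometry's own, and on the same saddle point and minima it returns a barrier in electronic energy above the minimum at the reactant end of the path at ωB97M-V/def2-TZVP//B3LYP-D3(BJ)/def2-SVP in the gas phase that comes to 42.1 kcal/mol. The step there carries a 4.5 kcal/mol reaction energy in electronic energy between the minima at the two ends of the path at ωB97M-V/def2-TZVP//B3LYP-D3(BJ)/def2-SVP in the gas phase. What is the shift against the geometry's own level? In electronic energy in the gas phase, the change from B3LYP-D3(BJ)/def2-SVP to ωB97M-V/def2-TZVP//B3LYP-D3(BJ)/def2-SVP raises the barrier, counted from the minimum at the reactant end of the path, by 2.3 kcal/mol.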